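`CO[C:6]([CH:1]=[CH2:4])=[CH2:9].CCOC(=O)[C:5]#[CH:7]`

Exam question: how high is the barrier of this step, and how far does that number differ from level to level on one set of structures?

The ring of the reacting atoms at the saddle point has six members, C4, C7, C5, C9, C6 and C1, and they come from the step `CO[C:6]([CH:1]=[CH2:4])=[CH2:9].CCOC(=O)[C:5]#[CH:7]>>CCOC(=O)[C:5]1=[CH:7][CH2:4][CH:1]=[C:6](OC)[CH2:9]1`. On the left, C6 carries the methoxy group and closes a double bond to C9, while C1 closes a double bond to C4. In the alkyne, C5 carries the ester group and C7 carries a hydrogen. Reading across the arrow, C4-C7 forms and C9-C5 forms. C1-C6 rises to a double bond, C4-C1 drops to a single bond, and C6-C9 drops to a single bond. The triple bond C7-C5 becomes a double bond.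

The step drawn here, read from left to right, is a Diels-Alder reaction with an alkyne as the dienophile.

Turning an acyl group about its bond to the alkyne carbon can give more than one saddle point, and only one of them is given here, so its barrier is not shown to be the lowest; in a check of twelve reactions of ester and ketone alkynes (b3lyp-d3bj with def2-svp, three starts each, one group turned) two or three were found, the next about as high as the lowest on ten.

The saddle point and the minima on both sides were optimised at B3LYP-D3(BJ)/def2-SVP, and each other level named here is a single point on those structures. How high is the barrier at each level, and what reaction energy goes with it?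

Unless the sentence names something else, read every energy as electronic energy at B3LYP-D3(BJ)/def2-SVP in the gas phase and every barrier as measured from the separated molecules.

Start with the level of the geometry, where the calculation arrives at a barrier that comes to 12.9 kcal/mol in electronic energy above the separated molecules at B3LYP-D3(BJ)/def2-SVP in the gas phase. Beside it stands a reaction energy that comes to -74.3 kcal/mol in electronic energy between the separate, relaxed molecules of the two sides at B3LYP-D3(BJ)/def2-SVP in the gas phase.

Now take the same functional and dispersion term with another basis set. This single point has a barrier that comes to 11.5 kcal/mol in electronic energy above the separated molecules at B3LYP-D3(BJ)/6-31G(d)//B3LYP-D3(BJ)/def2-SVP in the gas phase. For the whole step it has a reaction energy that comes to -74.6 kcal/mol in electronic energy between the separate, relaxed molecules of the two sides at B3LYP-D3(BJ)/6-31G(d)//B3LYP-D3(BJ)/def2-SVP in the gas phase. Set against B3LYP-D3(BJ)/def2-SVP, B3LYP-D3(BJ)/6-31G(d)//B3LYP-D3(BJ)/def2-SVP lowers the barrier, counted from the separated molecules, by 1.4 kcal/mol; both barriers are in electronic energy in the gas phase.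

Next the dispersion term leaves the energy, and the basis set of the geometry's own level stays. Here the barrier reads as a barrier that comes to 22.2 kcal/mol in electronic energy above the separated molecules at B3LYP/def2-SVP//B3LYP-D3(BJ)/def2-SVP in the gas phase. The step as a whole comes out with a reaction energy that comes to -67.6 kcal/mol in electronic energy between the separate, relaxed molecules of the two sides at B3LYP/def2-SVP//B3LYP-D3(BJ)/def2-SVP in the gas phase. What is the size of the dispersion term in this barrier? At B3LYP-D3(BJ)/def2-SVP, in electronic energy, the D3(BJ) dispersion term lowers the barrier, counted from the separated molecules, by 9.3 kcal/mol.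

The other basis set, again with no dispersion term, remains for this functional. Its single point yields a barrier that comes to 20.8 kcal/mol in electronic energy above the separated molecules at B3LYP/6-31G(d)//B3LYP-D3(BJ)/def2-SVP in the gas phase. Its companion is a reaction energy that comes to -67.9 kcal/mol in electronic energy between the separate, relaxed molecules of the two sides at B3LYP/6-31G(d)//B3LYP-D3(BJ)/def2-SVP in the gas phase. Set against B3LYP-D3(BJ)/def2-SVP, B3LYP/6-31G(d)//B3LYP-D3(BJ)/def2-SVP raises the barrier, counted from the separated molecules, by 7.9 kcal/mol; both barriers are in electronic energy in the gas phase.

One further functional remains, taken with two basis sets. The first of them yields a barrier that comes to 16.2 kcal/mol in electronic energy above the separated molecules at M06-2X/6-31G(d)//B3LYP-D3(BJ)/def2-SVP in the gas phase. Alongside stands a reaction energy that comes to -76.4 kcal/mol in electronic energy between the separate, relaxed molecules of the two sides at M06-2X/6-31G(d)//B3LYP-D3(BJ)/def2-SVP in the gas phase. Set against B3LYP-D3(BJ)/def2-SVP, M06-2X/6-31G(d)//B3LYP-D3(BJ)/def2-SVP raises the barrier, counted from the separated molecules, by 3.3 kcal/mol; both barriers are in electronic energy in the gas phase.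

The second basis set closes the series with a barrier that comes to 19.5 kcal/mol in electronic energy above the separated molecules at M06-2X/def2-TZVP//B3LYP-D3(BJ)/def2-SVP in the gas phase. For the whole step the calculation has a reaction energy that comes to -69.1 kcal/mol in electronic energy between the separate, relaxed molecules of the two sides at M06-2X/def2-TZVP//B3LYP-D3(BJ)/def2-SVP in the gas phase. Set against B3LYP-D3(BJ)/def2-SVP, M06-2X/def2-TZVP//B3LYP-D3(BJ)/def2-SVP raises the barrier, counted from the separated molecules, by 6.6 kcal/mol; both barriers are in electronic energy in the gas phase.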